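A student asks: what does it cost this ring to come apart, and what does the top of the path look like, in `CC(=O)OCc1ccccc1-[c:8]1[n:9][n:1][n:3](C)[n:4]1>>CC(=O)OCc1ccccc1[C:8]#[N+:4][N-:3]C.[N:9]#[N:1]`?

Let us take that slowly. On seeing these structures the forecaster reasoned that the ring on the left was a stabilized starting point. The forecaster judged that the right side would pay for that with a high-energy dipole. It expected dinitrogen to be the one very stable partner on that side.

As drawn, from left to right, this step is a loss of dinitrogen from a 2,5-disubstituted tetrazole to a nitrile imine.

Read the drawing atom by atom before going on. The five-membered ring runs C8, N9, N1, N3, N4 and closes back on C8. C8 carries a benzene ring, and the next position of that benzene ring holds a methylene joined to the ester group. N3 carries a methyl group. Two ring bonds break, C8-N9 and N3-N1. N9 and N1 leave together as dinitrogen. C8, N4 and N3 stay on the benzene ring as a chain, drawn with a triple bond between C8 and N4, a formal plus on N4 and a formal minus on N3.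

From there the reasoning went on to the top of the path. A step that gives up a stabilized ring for a high-energy dipole should be strongly uphill. Such a step should have a late transition state, with both breaking bonds stretched a long way and the dinitrogen close to formed. The forecaster reasoned that the aryl group on C8 and the methyl group on N3 would take a little off the barrier. It concluded that the cost of opening two ring bonds would still make up the main part of that barrier. The forecaster reasoned that the carbon end would gain from conjugation with the aryl group. It expected C8-N9 to be the longer of the two breaking bonds at the saddle point, with N3-N1 somewhat shorter.

Now for the calculation. The level is ωB97M-V/def2-TZVP//B3LYP-D3(BJ)/def2-SVP in the gas phase and the energies are given in free energy (harmonic, 1 M), unless something else is named; a barrier is counted from the reactant at its lowest located minimum. The path runs in one stage, and the saddle point on that path carries a single imaginary frequency of 417i cm-1. Setting the two ends of the step side by side, the calculation arrives at a reaction energy in free energy (harmonic, 1 M) between the separate, relaxed molecules of the two sides at ωB97M-V/def2-TZVP//B3LYP-D3(BJ)/def2-SVP in the gas phase that comes to 11.0 kcal/mol. The climb to the saddle point comes out as a 45.6 kcal/mol barrier in free energy (harmonic, 1 M) above the reactant at its lowest located minimum at ωB97M-V/def2-TZVP//B3LYP-D3(BJ)/def2-SVP in the gas phase. The blind forecast of 40.0 kcal/mol for the barrier in free energy (harmonic, 1 M) above the reactant at its lowest located minimum at ωB97M-V/def2-TZVP//B3LYP-D3(BJ)/def2-SVP in the gas phase lies 5.6 kcal/mol under the calculated value.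

Next come the two breaking bonds, one at a time. For the carbon-nitrogen bond of the ring, the computed path has C8-N9 measuring 1.36 Å at the reactant end of the path and then C8-N9 measuring 1.79 Å at the transition state. The forecast of 2.05 Å for C8-N9 is 0.26 Å longer than the calculated value. Over at the nitrogen-nitrogen bond, the optimised structures have N3-N1 measuring 1.33 Å at the reactant end of the path and then N3-N1 measuring 2.16 Å at the transition state. The forecast of 1.85 Å for N3-N1 is 0.31 Å shorter than the calculated value.

What moves in the imaginary mode? Of the stretching of the two breaking bonds in the imaginary mode, C8-N9 makes up 81%.

To go beyond lengths we need two further quantities. Charges are IAO charges and bond orders are Wiberg bond orders in the IAO basis, at B3LYP-D3(BJ)/def2-SVP. Take the nitrogen that keeps the methyl group: the path has N3 with a charge of 0.15 e at the reactant end of the path and then N3 with a charge of -0.18 e at the transition state. The departing nitrogen on the carbon side has N9 with a charge of -0.22 e at the reactant end of the path and then N9 with a charge of -0.06 e at the transition state.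

Now the bonds themselves at the saddle point. Along the two links headed for triple bonds, the structure has a bond order of 1.82 for C8-N4 and a bond order of 2.50 for N1-N9. At the two links that are breaking, it has a bond order of 0.53 for C8-N9 and a bond order of 0.34 for N3-N1.

How far have those two come? C8-N9 stands at 60% of its change in bond order, and N3-N1 stands at 75% of its change in bond order. The two breaking bonds have made 68% of their change in bond order on average, with a synchronicity of 0.89 at the transition state. That brings us to the look of the saddle point as a whole: the blind forecast that the transition state would be late holds: this is a late transition state.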